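The reactant `C[CH2:8][N:7]1[CH2:2][C@H:6]1CO` is an aziridine with an ethyl group on the ring nitrogen N7 and a hydroxymethyl group on the neighbouring ring carbon C6; the reaction as drawn is `C[CH2:8][N:7]1[CH2:2][C@H:6]1CO>>C[CH2:8][C@H:6](CO)[N:7]=[CH2:2]`. This step is classed by the bonds that change in it: a carbon-carbon bond forms, a carbon-carbon bond breaks, a carbon-nitrogen bond breaks and a carbon-nitrogen single bond becomes a double bond; the other members are steps that start from one molecule, taken from two public data sets and computed anew, that share this pattern. Membership goes by the changing bonds and by which of them share an atom, not by what else the molecule bears; the largest member has 10 non-hydrogen atoms. The three-membered ring of the reactant consists of N7, C2 and C6. C2 is an unsubstituted ring methylene carbon with two hydrogens, whereas C6 is a drawn stereocentre that bears one hydrogen and the hydroxymethyl group. N7 carries no hydrogen: its three single bonds go to C2, to C6 and to C8, the methylene carbon of the ethyl group. The bonds that change divide between the ring and its substituent. C8-N7 joins the ethyl group to the ring nitrogen, and this bond breaks. C2-C6 is a ring bond, and it breaks as well, which opens the ring. The new bond is C8-C6, which links the ethyl group to the substituted ring carbon. N7-C2 rises to a double bond. At the saddle point, the reacting atoms C8, N7, C2 and C6 form a ring of four atoms. The product is an open-chain imine with a terminal methylene group at C2, and C6 now bears the ethyl group, the hydroxymethyl group, one hydrogen and the imine nitrogen N7. B3LYP-D3(BJ)/def2-SVP for energies, geometries and harmonic frequencies alike, an ideal gas at 298.15 K and 1 atm; in this class one molecule passes through the saddle point, and barriers count from the minimum at the reactant end of the path. Three terms lead from the electronic barrier to the free energy of activation: zero-point energy, thermal enthalpy, and minus the temperature times the entropy, each as a change. In free energy the barrier of this step reads 93.7 kcal/mol, in electronic energy 96.1 kcal/mol: they differ by the correction, -2.4 kcal/mol. The class is counted over 151 steps: their median correction is -3.0 kcal/mol, and four in five of them fall between -4.1 kcal/mol and -1.5 kcal/mol; the step told here lies inside that range. An estimate for a further step of the class: its electronic barrier with 3.0 kcal/mol taken off, give or take 1.5 kcal/mol; at least four counted steps in five bear that out. Applied here the rule yields 93.1 kcal/mol, the calculation 93.7 kcal/mol; that leaves 0.6 kcal/mol, which is inside the margin.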